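The bonds at stake can be read from `CC1(C(F)F)C[C:5](=[O+:9][O-:7])C1>>CC1(C(F)F)C[C:5]2(C1)[O:9][O:7]2`: C5-O7 forms, and C5-O9 drops to a single bond. In the reactant, O7 is joined to O9 alone, O9 bears the formal positive charge and O7 the formal negative one; in the product, both oxygens are neutral and each is bonded to C5. The drawn reactant has a four-membered carbon ring with a methyl and a difluoromethyl group on one ring carbon. The product keeps that ring and gains a three-membered ring of one carbon and two oxygens. The step drawn here, read from left to right, is a closure of a carbonyl oxide to a dioxirane.

How high is the barrier to this closure? Does one figure describe it, or does the figure move with the kind of energy and with the level of theory? And where does the step end?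

What follows is electronic energy at ωB97M-V/def2-TZVP on geometries from B3LYP-D3(BJ)/def2-SVP in the gas phase, with each barrier counted from the reactant at its lowest located minimum, wherever nothing else is named. The calculation finds a 17.6 kcal/mol barrier at ωB97M-V/def2-TZVP//B3LYP-D3(BJ)/def2-SVP in the gas phase, in electronic energy, above the reactant at its lowest located minimum. The next kind of energy brings a 16.6 kcal/mol barrier at ωB97M-V/def2-TZVP//B3LYP-D3(BJ)/def2-SVP in the gas phase, in electronic energy with zero-point energy, above the reactant at its lowest located minimum. On the level of the geometries, going from electronic energy to electronic energy with zero-point energy at B3LYP-D3(BJ)/def2-SVP in the gas phase moves the barrier, counted from the reactant at its lowest located minimum, by 1.0 kcal/mol: the two values count as about the same.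

The enthalpy of activation is the enthalpy difference between the saddle point and the reactant, which includes their zero-point and thermal energies and a pressure-volume term. For this step, the enthalpy entry is a 16.4 kcal/mol barrier at ωB97M-V/def2-TZVP//B3LYP-D3(BJ)/def2-SVP in the gas phase, in enthalpy, above the reactant at its lowest located minimum. On the level of the geometries, going from electronic energy to enthalpy at B3LYP-D3(BJ)/def2-SVP in the gas phase lowers the barrier, counted from the reactant at its lowest located minimum, by 1.2 kcal/mol.

Free energy calls for two further choices: the treatment of the low modes and the standard state. The harmonic treatment yields a 17.2 kcal/mol barrier at ωB97M-V/def2-TZVP//B3LYP-D3(BJ)/def2-SVP in the gas phase, in free energy (harmonic, 1 atm), above the reactant at its lowest located minimum. The other standard state yields a 17.2 kcal/mol barrier at ωB97M-V/def2-TZVP//B3LYP-D3(BJ)/def2-SVP in the gas phase, in free energy (harmonic, 1 M), above the reactant at its lowest located minimum. The other treatment of the low modes yields a 17.0 kcal/mol barrier at ωB97M-V/def2-TZVP//B3LYP-D3(BJ)/def2-SVP in the gas phase, in free energy (low modes after Grimme, 1 atm), above the reactant at its lowest located minimum. With both choices changed, the calculation arrives at a 17.0 kcal/mol barrier at ωB97M-V/def2-TZVP//B3LYP-D3(BJ)/def2-SVP in the gas phase, in free energy (low modes after Grimme, 1 M), above the reactant at its lowest located minimum.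

The level of theory is the remaining variable, and the structures stay untouched while the electronic energy is evaluated anew. Keeping the structures of the saddle point and of the minima on both sides as B3LYP-D3(BJ)/def2-SVP gave them, the barrier in electronic energy above the reactant at its lowest located minimum in the gas phase is 20.6 kcal/mol at B3LYP-D3(BJ)/def2-SVP, 20.7 kcal/mol at M06-2X/6-31G(d), 19.8 kcal/mol at ωB97X-D/6-311+G(d,p), 19.6 kcal/mol at ωB97X-D/def2-TZVP and 17.6 kcal/mol at ωB97M-V/def2-TZVP. Taken singly, in electronic energy in the gas phase, the change from B3LYP-D3(BJ)/def2-SVP to M06-2X/6-31G(d)//B3LYP-D3(BJ)/def2-SVP moves the barrier, counted from the reactant at its lowest located minimum, by 0.1 kcal/mol: the two values count as about the same. Next, in electronic energy in the gas phase, the change from B3LYP-D3(BJ)/def2-SVP to ωB97X-D/6-311+G(d,p)//B3LYP-D3(BJ)/def2-SVP moves the barrier, counted from the reactant at its lowest located minimum, by 0.8 kcal/mol: the two values count as about the same. Then, in electronic energy in the gas phase, the change from B3LYP-D3(BJ)/def2-SVP to ωB97X-D/def2-TZVP//B3LYP-D3(BJ)/def2-SVP moves the barrier, counted from the reactant at its lowest located minimum, by 1.0 kcal/mol: the two values count as about the same.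

The closure shows a reaction energy of -22.2 kcal/mol at B3LYP-D3(BJ)/def2-SVP in the gas phase, in electronic energy, between the minima at the two ends of the path. The closure has a reaction energy of -26.3 kcal/mol at ωB97M-V/def2-TZVP//B3LYP-D3(BJ)/def2-SVP in the gas phase, in electronic energy, between the minima at the two ends of the path.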